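In `C[S:2]C.C[C:8](=[O:3])[O:7][OH:1]>>C[S:2](C)=[O:1].C[C:8]([OH:3])=[O:7]`, S2-O1 and H1-O3 have to be made, and O1-H1 and O1-O7 have to be broken. The step drawn here, read from left to right, is an oxidation of a sulfide or thiophene at sulfur by a peracid. In dimethyl sulfide, `C[S:2]C`, S2 carries two methyl groups as its only substituents. In peracetic acid, `C[C:8](=[O:3])[O:7][OH:1]`, a chain of atoms runs from C8 through O7 and O1 to H1. C8 bears a methyl group, a double bond to O3 and a single bond to O7. O7 is bonded to C8 and O1 alone, and O1 is bonded to O7 and H1 alone. No atom in the drawn structures carries a formal charge. On the left, S2 has no bond to oxygen, and H1 stands on O1. The methyl groups of the two molecules appear unchanged on the right, so the changes are confined to S2 in the sulfide and to O1, O7, C8, O3 and H1 in the peracid. S2-O1 forms and O1-O7 breaks, so O1 passes from the peracid to the sulfur atom. O1-H1 breaks and H1-O3 forms, so H1 passes from O1 to O3, the oxygen drawn with a double bond to C8 on the left. In the same step, C8-O3 drops to a single bond and O7-C8 rises to a double bond. The products are dimethyl sulfoxide, `C[S:2](C)=[O:1]`, in which S2 now bears O1 through a double bond as drawn, and acetic acid, `C[C:8](=[O:7])[OH:3]`, in which O3 now bears the former H1. Both barriers are electronic energies in the gas phase, counted from the separated molecules, on geometries from B3LYP-D3(BJ)/def2-SVP. This step's barrier is 17.5 kcal/mol at M06-2X/def2-TZVP and 14.8 kcal/mol at ωB97M-V/def2-TZVP: it moves by -2.7 kcal/mol. In its class, 56 steps computed alike, the same change comes to -3.1 kcal/mol in the median and to between -3.6 kcal/mol and -2.9 kcal/mol in eight of ten: this step lies over the upper end of that span. In eight of ten or more of these steps the class's median, added to the barrier at M06-2X/def2-TZVP, gave the barrier at ωB97M-V/def2-TZVP to within 0.5 kcal/mol: on a next step of the class computed alike allow for that much. For this step too the sum came within the allowance: 14.4 kcal/mol, 0.4 kcal/mol from its barrier at ωB97M-V/def2-TZVP.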